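The ring of atoms in which the bonds change has five members at the saddle point, three from one molecule and two from the other, and the reaction is this: `C1CC1[N+:1](=[CH2:3])[O-:4].NC(=O)[CH:9]=[CH2:8]>>NC(=O)[C@@H:9]1[O:4][N:1](C2CC2)[CH2:3][CH2:8]1`. On the left stands the nitrone `[CH2:3]=[N+:1]([O-:4])C1CC1`, whose reacting stretch runs C3, N1, O4. C3 is a methylene carbon doubly bonded to N1, N1 bears the formal plus charge and a cyclopropyl group, and O4 is singly bonded to N1 and bears the formal minus charge. Beside it stands acrylamide `[CH2:8]=[CH:9]C(N)=O`: C8 is the methylene end of the carbon-carbon double bond, and C9 is the alkene carbon that bears the amide group.

The drawing of the product `NC(=O)[C@H:9]1[CH2:8][CH2:3][N:1](C2CC2)[O:4]1` shows how the two ends pair up: C3 meets C8, and O4 meets C9. C3-C8 forms as a new bond, and O4-C9 forms as a new bond. C3-N1 drops to a single bond, and C8-C9 drops to a single bond. The drawing shows no bond breaking outright. The product is a neutral five-membered ring of O4, N1, C3, C8 and C9, with the formal charges on N1 and O4 gone. C3 and C8 are now ring methylene groups, and O4 links N1 to C9. The cyclopropyl group stays on N1 and the amide group stays on C9, both unchanged as drawn. C9 is the carbon drawn with a fixed configuration.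

How high is the saddle point on the way to this ring?

Energies are electronic, at B3LYP-D3(BJ)/def2-SVP; the barrier is counted from the complex of the two partners; each number in a solvent rests on single points at the gas-phase geometries and is set against the gas phase; 0.5 kcal/mol or less counts as about the same. In the calculation, the exo saddle point, with the amide carbonyl group s-cis to the reacting double bond beside it, carries a barrier of 11.4 kcal/mol in the gas phase. For acetonitrile, the conductor-like model lowers the barrier by 0.5 kcal/mol; SMD lowers it by 0.9 kcal/mol: the first counts as about the same as in the gas phase. For toluene, the conductor-like model lowers the barrier by 0.2 kcal/mol; SMD lowers it by 0.5 kcal/mol: both count as about the same as in the gas phase. Between the two solvents in the conductor-like model the barrier differs by 0.3 kcal/mol, which counts as about the same. Charges are IAO charges. The labelled atoms are N1, C3 and O4 of the nitrone and C8 and C9 of the alkene of acrylamide; at them C3-C8 and O4-C9 form, and C3-N1 and C8-C9 each drop to a single bond. The labelled atoms bear 0.25 e less charge, whatever its sign, at the transition state than at the reactant end of the path. Of every 100 steps computed alike whose labelled atoms bear over 0.10 e less charge, signs aside, at the transition state, acetonitrile in the conductor-like model lowers the barrier in 31, leaves it about the same in 36 and raises it in 33: this step is one of the 36 with about the same barrier; in SMD acetonitrile lowers this step's barrier.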